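`COC(=O)c1ccc([C@H:4]2[CH2:1][C:9](OC)=[N:5]2)cc1`

One bond has to be broken, C1-C4, and no bond has to be made between atoms that start apart, in the reaction `COC(=O)c1ccc([C@H:4]2[CH2:1][C:9](OC)=[N:5]2)cc1>>COC(=O)c1ccc(/[CH:4]=[N:5]/[C:9](OC)=[CH2:1])cc1`. As drawn, from left to right, this step is a four-electron ring opening of a 1-azetine.

One molecule goes in and one comes out, and neither side carries a formal charge. The reactant holds a four-membered ring. Around that ring the atoms run C4, C1, C9, N5 and back to C4. C4 bears a hydrogen and a benzene ring, whose para position carries the methyl ester group; as drawn, C4 is a stereocentre. C1 is a methylene carbon lying between C4 and C9. C9 bears the methoxy group and is joined to N5 by a double bond, while N5 is joined to C4 by a single bond. On the right of the arrow the same atoms form an open chain, C4, N5, C9, C1, with C1 as a methylene end and C4 as a carbon with one hydrogen and the benzene ring.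

Other bonds change their drawn order in the same step. C9-N5 drops to a single bond. N5-C4 rises to a double bond, and C1-C9 rises to a double bond. The drawn structures leave the energies open, and the position of the transition state as well.

Throughout, energies are given in electronic energy at B3LYP-D3(BJ)/def2-SVP in the gas phase, unless something else is named, and a barrier is counted from the minimum at the reactant end of the path, and the bond orders are of Wiberg's kind, in the IAO basis. The path runs in one stage. Take C1-C4, the bond drawn as breaking: at 4% of the stretch of the path in which the bonds change the electronic energy at B3LYP-D3(BJ)/def2-SVP in the gas phase is 12.5 kcal/mol above the minimum at the reactant end of the path, with C1-C4 at 1.76 Å (bond order 0.90).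

Where does the transition state lie? The transition state lies at 42% of the stretch of the path in which the bonds change. Judged by how far the bond changes have come, the transition state is central. And at what point of the stretch is C1-C4 half changed? C1-C4 is half changed at 42% of the stretch of the path in which the bonds change.

How high does the path climb to that saddle point? The climb comes out as a 28.9 kcal/mol barrier in electronic energy above the minimum at the reactant end of the path at B3LYP-D3(BJ)/def2-SVP in the gas phase. Beside it stands a 34.3 kcal/mol barrier in electronic energy above the minimum at the reactant end of the path at ωB97M-V/def2-TZVP//B3LYP-D3(BJ)/def2-SVP in the gas phase.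

Look again at C1-C4: at 73% of the stretch of the path in which the bonds change the electronic energy at B3LYP-D3(BJ)/def2-SVP in the gas phase is 19.6 kcal/mol above the minimum at the reactant end of the path, with C1-C4 at 2.44 Å (bond order 0.20). The point at 73% of that stretch is not the path's end: its energy stands 20.9 kcal/mol above the minimum at the product end of the path. The step has a reaction energy of -1.3 kcal/mol in electronic energy between the minima at the two ends of the path at B3LYP-D3(BJ)/def2-SVP in the gas phase. This step's reaction energy is better taken from ωB97M-V/def2-TZVP, which on the same geometries gives +5.4 kcal/mol. In electronic energy the path therefore ends above its start, not below. A path's ends need not be the lowest conformers: between the lowest located minima of the two sides, ωB97M-V/def2-TZVP gives an electronic reaction energy of +1.7 kcal/mol.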